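`CC[C@@H:6](CC(C)C)[C:9](=O)[CH:8]=[N+:1]=[N-:4]`

I start with what is drawn, group by group. C9 is a carbonyl carbon: it holds the oxygen, C6 and C8. C8 holds one hydrogen and the diazo group. N1 sits on C8 with a formal plus charge, and N4 stands at the end of the chain with a formal minus charge. C6 is a stereocentre with one hydrogen, an ethyl group and an isobutyl group. Those are the neighbours. I write the step out in full: `CC[C@@H:6](CC(C)C)[C:9](=O)[CH:8]=[N+:1]=[N-:4]>>CC[C@@H:6](CC(C)C)[CH:8]=[C:9]=O.[N:1]#[N:4]`. As drawn, from left to right, this step is a Wolff rearrangement.

Now I count the changes on the drawing. C6-C8 forms. C6-C9 breaks. C8-N1 breaks. C9-C8 rises to a double bond. N1-N4 rises to a triple bond. So two bonds break and one forms. C6 leaves C9 and lands on C8. On the right, C8 stands between C6 and C9, and C9 carries only C8 and the oxygen. N1 and N4 depart as `N#N`, and C8 keeps its hydrogen. That settles the bookkeeping. The rest is a question of energy and timing, and I need a scale for that. The level is B3LYP-D3(BJ)/def2-SVP in the gas phase and the energies are given in electronic energy, unless something else is named; a barrier is counted from the minimum at the reactant end of the path. The bond orders are of Wiberg's kind, in the IAO basis.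

Where does the transition state lie? The transition state comes at 33% of the stretch of the path in which the bonds change. I fix on C8-N1, C6-C8 and C6-C9 at that point. At 33% of the stretch of the path in which the bonds change the electronic energy at B3LYP-D3(BJ)/def2-SVP in the gas phase is 41.8 kcal/mol above the minimum at the reactant end of the path, with C6-C8 at 2.25 Å (bond order 0.17), C6-C9 at 1.61 Å (0.77), C8-N1 at 2.09 Å (0.27). The climb to it is a barrier in electronic energy above the minimum at the reactant end of the path at B3LYP-D3(BJ)/def2-SVP in the gas phase that comes to 41.8 kcal/mol. Right beside it I set a barrier in electronic energy above the minimum at the reactant end of the path at ωB97M-V/def2-TZVP//B3LYP-D3(BJ)/def2-SVP in the gas phase that comes to 33.7 kcal/mol.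

Which bonds have come further at this saddle point? C8-N1 is further along than C6-C8 at the transition state, and C8-N1 is further along than C6-C9 at the transition state. And the bond changes as a whole, how far have they come? Judged by how far the bond changes have come, the transition state is early.

Do the bonds change together or one after the other? Along the path C8-N1 changes before C6-C8, and along the path C8-N1 changes before C6-C9. I pin down C8-N1 next. C8-N1 is half changed at 17% of the stretch of the path in which the bonds change. For the two bonds at C6 I give each its own mark. C6-C9 is half changed at 57% of that stretch, and C6-C8 is half changed at 63% of that stretch.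

Now I go to the close of the stretch and look at C6, C8 and C9 once again. At 100% of the stretch of the path in which the bonds change the electronic energy at B3LYP-D3(BJ)/def2-SVP in the gas phase is 3.1 kcal/mol below the minimum at the reactant end of the path, with C6-C8 at 1.57 Å (bond order 0.89), C6-C9 at 2.18 Å (0.08), C8-N1 at 2.99 Å (0.00). At 100% of that stretch the path is not yet at its end: the energy there lies 19.5 kcal/mol above the minimum at the product end of the path. For the whole step I write down a -22.6 kcal/mol reaction energy in electronic energy between the minima at the two ends of the path at B3LYP-D3(BJ)/def2-SVP in the gas phase. With the geometries unchanged, a better level, ωB97M-V/def2-TZVP, gives this step a reaction energy of -32.7 kcal/mol.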